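The reactant `N[CH:6]([CH:4]=[CH2:3])[CH2:1][NH2:9]` is a four-carbon chain that carries two amino groups. C6 sits in the middle of everything: it bears one amino group, it is joined to the vinyl group made of C4 and C3, and it is joined to the methylene carbon C1. C1 in turn bears the second amino group, whose nitrogen is N9 and one of whose hydrogens is H9. Read along the chain, H9, N9, C1, C6, C4 and C3 follow one another, and the two ends of this sequence are the atoms that become bonded. The products are `[NH:9]=[CH2:1]` and `N/[CH:6]=[CH:4]\[CH3:3]`. To get there, C3-H9 forms, H9-N9 breaks and C6-C1 breaks. In the drawn structures C1-N9 rises to a double bond, C6-C4 rises to a double bond, and C3-C4 drops to a single bond. At the transition state the reacting atoms form a ring of six atoms.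

A forecaster who saw only the structures expected a single pass over one transition state with no intermediate. The forecaster reasoned that the hydrogen could cross the ring while the electrons circulate, and that nothing would force a halt on the way. For the barrier, the forecaster argued that the amino group on C6 should help the developing double bond, and that the polar bond from nitrogen to hydrogen should be given up readily. It reasoned that a carbon-carbon single bond would still have to be cut, so the barrier was expected to stay high. The forecaster judged the step to be endothermic, so the transition state was expected to be late. Within that geometry, the forecaster thought that the mobile amine hydrogen would leave N9 and build up a lone pair that would then push C1 away from C6, so H9-N9 was expected to change before C6-C1.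

Two conventions are needed for following the path: unless something else is named, an energy here is an electronic energy at B3LYP-D3(BJ)/def2-SVP in the gas phase, and a barrier is counted from the minimum at the reactant end of the path, and bond orders are Wiberg bond orders in the IAO basis.

The place to look on the way up is the pair of bonds that must break, set beside the distance from H9 to its destination: 24% into the stretch of the path in which the bonds change, the electronic energy at B3LYP-D3(BJ)/def2-SVP in the gas phase stands at 29.9 kcal/mol above the minimum at the reactant end of the path; C3-H9 is 2.06 Å long (bond order 0.04), H9-N9 is 1.03 Å long (0.87), C6-C1 is 2.04 Å long (0.66).

At the top of the path the calculation gives a 42.9 kcal/mol barrier in electronic energy above the minimum at the reactant end of the path at B3LYP-D3(BJ)/def2-SVP in the gas phase. On the same geometries, a second functional with its own basis set yields a 53.1 kcal/mol barrier in electronic energy above the minimum at the reactant end of the path at ωB97M-V/def2-TZVP//B3LYP-D3(BJ)/def2-SVP in the gas phase. On the height, the blind forecast of 45.0 kcal/mol for the barrier in electronic energy above the minimum at the reactant end of the path at B3LYP-D3(BJ)/def2-SVP in the gas phase came out 2.1 kcal/mol too high.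

Where on the path does this top lie? In terms of the bond changes, the transition state lies at 57% of the stretch of the path in which the bonds change. The blind forecast that the transition state would be late does not hold: judged by how far the bond changes have come, the transition state is central.

Beyond the top the thing to look at is where H9 now belongs and what remains between C6 and C1: 75% into the stretch of the path in which the bonds change, the electronic energy at B3LYP-D3(BJ)/def2-SVP in the gas phase stands at 28.5 kcal/mol above the minimum at the reactant end of the path; C3-H9 is 1.13 Å long (bond order 0.80), H9-N9 is 1.67 Å long (0.12), C6-C1 is 2.48 Å long (0.08).

How many stages does the path have? The blind forecast that the path would run in one stage holds: the path runs in one stage. As for the sequence of the two breaking bonds, the forecast that H9-N9 would change before C6-C1 along the path is one that the numbers lean against: they put C6-C1 ahead, though not by enough on every measure for a firm call.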